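In `F[C:1]1=[CH:11][CH2:8][CH2:7][CH:2]=[CH:6]1.[CH2:13]=[CH2:10]>>F[c:1]1[cH:11][cH:8][cH:7][cH:2][cH:6]1.[CH3:13][CH3:10]`, the bonds to be made are H8-C13 and H7-C10, and the bonds to be broken are H8-C8 and C7-H7.

The step drawn here, read from left to right, is a transfer of two hydrogens from a dihydroarene to an alkene, drawn as one step.

What does the molecule that loses the hydrogens look like? The reactant `F[C:1]1=[CH:11][CH2:8][CH2:7][CH:2]=[CH:6]1` is a six-membered carbon ring with fluorine on C1. Round the ring, the atoms run C1, C11, C8, C7, C2 and C6. C1-C11 and C2-C6 are drawn as double bonds, and the single bond C6-C1 joins them. C8 and C7 are the two ring carbons outside the double bonds. Each of them bears two hydrogens, and one of each pair is transferred: H8 on C8 and H7 on C7. C8-C7 is a single bond, so the two hydrogens that are lost stand on neighbouring carbons.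

What receives them? The partner `[CH2:13]=[CH2:10]` is ethene: C13 and C10 are joined by a double bond, and each carbon bears two hydrogens. H8 ends up on C13 and the former H7 on C10, and C13-C10 drops to a single bond.

What happens to the other ring bonds? C8-C7, C8-C11, C7-C2 and C6-C1 are drawn single in the reactant, and each gains double-bond character. C1-C11 and C2-C6 are drawn double in the reactant and become ring bonds of a benzene ring. The carbon-fluorine bond at C1 is untouched.

What is new in the products? `F[c:1]1[cH:11][cH:8][cH:7][cH:2][cH:6]1` is fluorobenzene, whose benzene ring is new, and C8 and C7 now bear one hydrogen each. `[CH3:13][CH3:10]` is ethane, and C13 and C10 now bear three hydrogens each.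

Both barriers count from the separated molecules, at B3LYP-D3(BJ)/def2-SVP, with geometries and harmonic frequencies of that level, as ideal gases at 298.15 K and 1 atm each; in this class two molecules meet at the saddle point. From electronic to Gibbs free energy a barrier adds three changes: zero-point energy, thermal enthalpy, and entropy times minus the temperature. 23.1 kcal/mol in electronic energy, 31.6 kcal/mol in free energy: a correction of +8.5 kcal/mol. The entropy term alone comes to +11.9 kcal/mol: at the saddle point two molecules move as one unit, and free motion has turned into vibration. 33 reactions of the class are counted: their median correction is +8.8 kcal/mol, and four of five run from +8.5 kcal/mol to +9.8 kcal/mol; here it lies at the lower end of that range. Adding 8.8 kcal/mol to the electronic barrier of each of these reactions gave the one in free energy to within 1.0 kcal/mol in at least four cases in five: the margin to keep. Here: 31.9 kcal/mol by the sum, 31.6 kcal/mol by the calculation: 0.3 kcal/mol apart, inside the margin. On the same geometries the more reliable ωB97M-V/def2-TZVP gives this step an electronic barrier of 34.3 kcal/mol.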